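`C[C:5](=[N:1]/N)/[CH:6]=[CH:9]/O`

What does one methyl group on C6 do to a four-membered ring closure, when C6 itself takes on no new neighbour among the reacting atoms?

The first thing to settle is what reacts. In the hydrogen member the starting chain is `C[C:5](=[N:1]/N)/[CH:6]=[CH:9]/O`, and the step is `C[C:5](=[N:1]/N)/[CH:6]=[CH:9]/O>>C[C:5]1=[CH:6][C@H:9](O)[N:1]1N`. The new bond is C9-N1, which forms between the two ends of the chain N1, C5, C6, C9. The bond C9-C6 drops to a single bond, C5-C6 rises to a double bond, and C5-N1 drops to a single bond. The reacting atoms form a ring of four atoms at the transition state.

Where does the change sit? The methyl member starts from `C[C:5](=[N:1]/N)/[C:6](C)=[CH:9]/O` and ends at `C[C:5]1=[C:6](C)[CH:9](O)[N:1]1N`. C6 carries a methyl group in place of its hydrogen, and nothing else differs. C6 is an inner atom of the chain, the direct neighbour of C9, which is one end of the new bond, and it takes part in two of the bonds whose order changes.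

How high is the barrier in each case? For what comes next, energies are given in electronic energy at ωB97M-V/def2-TZVP//B3LYP-D3(BJ)/def2-SVP in the gas phase, unless something else is named, and a barrier is counted from the minimum at the reactant end of the path. According to the calculation, going from the hydrogen member to the methyl member lowers the barrier in electronic energy above the minimum at the reactant end of the path at ωB97M-V/def2-TZVP//B3LYP-D3(BJ)/def2-SVP in the gas phase by 1.3 kcal/mol, from 55.8 kcal/mol to 54.5 kcal/mol.

What does the saddle point look like in each member? The substituted carbon is bonded to C9. The bond to ask about is C9-N1, its length and its progress. On the meaning of progress, the bond orders are of Wiberg's kind, in the IAO basis, at B3LYP-D3(BJ)/def2-SVP. In the optimised structures, the two members are about the same in the C9-N1 distance and the share of its change in bond order that C9-N1 has made, all at the transition state. As for the place of the saddle point along the path, the transition state is central in both members.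

Where does the step end? The products are four-membered rings that keep the hydroxyl group on C9 and the amino group on N1. At the product end, the reaction energy in electronic energy between the minima at the two ends of the path at ωB97M-V/def2-TZVP//B3LYP-D3(BJ)/def2-SVP in the gas phase for the hydrogen member, 18.1 kcal/mol, is higher than that for the methyl member, 15.1 kcal/mol.

How do the barriers look at the level of the geometries themselves? The hydrogen member has a 57.9 kcal/mol barrier in electronic energy above the minimum at the reactant end of the path at B3LYP-D3(BJ)/def2-SVP in the gas phase for the hydrogen member. The methyl member has a 55.7 kcal/mol barrier in electronic energy above the minimum at the reactant end of the path at B3LYP-D3(BJ)/def2-SVP in the gas phase for the methyl member.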